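Bonds to make and break in `C=C/[CH:2]=[N+:8](\C)[CH2-:5].C[C:6]#[CH:3]>>C=C[C@@H:2]1[N:8](C)[CH2:5][CH:3]=[C:6]1C`: C2-C6 and C5-C3 form, and no bond breaks outright. As drawn, from left to right, this step is a 1,3-dipolar cycloaddition of an azomethine ylide to an alkyne.

The ylide is the species on the left, and its three-atom unit runs C2, N8, C5. C2 bears one hydrogen and a vinyl group and is joined to N8 by a double bond. N8 carries the formal plus charge and a methyl group. C5 is a methylene end with the formal minus charge, tied to N8 by a single bond. Across the C2-N8 double bond, the vinyl group stands trans to C5 and cis to the methyl group on N8. The two vinyl carbons carry no label, and they are still a vinyl group in the product.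

The alkyne has C6 and C3 joined by a triple bond. C6 bears a methyl group, and C3 is the terminal carbon with one hydrogen. The labels pair the ends this way: C2 with the methyl-bearing C6, C5 with the hydrogen-bearing C3. At the saddle point the reacting atoms C2, N8, C5, C3 and C6 form a ring of five atoms.

C2-N8 drops to a single bond, and C6-C3 drops to a double bond. The product is new by its five-membered ring with one nitrogen, closed through C2-C6 and C5-C3. C2 is now a stereocentre bearing hydrogen and the vinyl group, N8 is neutral, C5 is a neutral methylene, and the ring double bond joins C3 and C6.

Both barriers are electronic energies in the gas phase, counted from the complex of the two partners, on geometries from B3LYP-D3(BJ)/def2-SVP. From the separated molecules this step's barrier at B3LYP-D3(BJ)/def2-SVP reads -0.5 kcal/mol: the minus sign means that the saddle point lies below them; they first bind to a complex 6.0 kcal/mol below them, and from that complex the barriers here are counted. The depth of the complex is no sharp number here: in a double-zeta basis close partners borrow each other's basis functions, and that lowers both the complex and the transition state by a few kcal/mol against the separated molecules. At B3LYP-D3(BJ)/def2-SVP this step's barrier is 5.5 kcal/mol, at B3LYP-D3(BJ)/def2-TZVP 6.9 kcal/mol: a move by +1.4 kcal/mol. That move has a median of +0.9 kcal/mol in its class (137 steps computed alike) and runs from +0.2 kcal/mol to +1.4 kcal/mol in eight of ten: this step lies at the upper edge of that span. A next step of this class computed alike: its barrier at B3LYP-D3(BJ)/def2-SVP plus the class's median, give or take 0.7 kcal/mol, is what to expect at B3LYP-D3(BJ)/def2-TZVP: it held in eight of ten or more of these steps. This step's own sum, 6.4 kcal/mol, misses its barrier at B3LYP-D3(BJ)/def2-TZVP by 0.5 kcal/mol: within the allowance; without the median added the miss is 1.4 kcal/mol; this step is one of the 137 steps counted.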